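Begin with the groups on the reacting atoms, as drawn in `Cl[C:8]1=[CH:6]C[CH:1]=[CH:3]1.CC(=O)OC[CH:2]=[O:4]>>CC(=O)OC[C@H:2]1[C@@H:1]2C[C@@H:6]([C:8](Cl)=[CH:3]2)[O:4]1`. A chlorine stands on C8, inside a five-membered ring, and a methylene links C1 and C6. On the other side, C2 carries the acetoxymethyl group and is double-bonded to O4. Which bonds must change? C1-C2 forms and C6-O4 forms. C3-C8 rises to a double bond, while C1-C3 drops to a single bond, C8-C6 drops to a single bond and C2-O4 drops to a single bond.

The step drawn here, read from left to right, is a hetero-Diels-Alder reaction of a diene with a heterodienophile.

At the transition state the reacting atoms form a ring of six atoms, and the arrangement is endo with respect to the acetoxymethyl group.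

So what would you expect from the structures alone? The forecaster reasoned that a carbonyl would be a poor partner for a simple diene because its carbon-oxygen double bond was strong. It thought the ester group would make the carbonyl carbon somewhat more electrophilic. It also reasoned that the ring would keep the diene locked in its reactive shape. The forecaster concluded that the barrier should stand above that of an all-carbon cycloaddition of the same diene. For the overall energy, the forecaster reasoned that two pi bonds would be traded for two sigma bonds. It expected the strong carbonyl pi bond and the bicyclic framework to eat part of the gain.

Now to the numbers. The setting, unless another is named: electronic energy, ωB97M-V/def2-TZVP//B3LYP-D3(BJ)/def2-SVP, the gas phase, with a barrier measured from the separated molecules.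

How high is the climb? The calculation arrives at a 19.6 kcal/mol barrier in electronic energy above the separated molecules at ωB97M-V/def2-TZVP//B3LYP-D3(BJ)/def2-SVP in the gas phase. The blind forecast of 25.0 kcal/mol for the barrier in electronic energy above the separated molecules at ωB97M-V/def2-TZVP//B3LYP-D3(BJ)/def2-SVP in the gas phase proved 5.4 kcal/mol too high.

But is that the only number you can call the barrier? Walk through the kinds of energy. With the vibrations' ground level included, you reach a 21.9 kcal/mol barrier in electronic energy with zero-point energy above the separated molecules at ωB97M-V/def2-TZVP//B3LYP-D3(BJ)/def2-SVP in the gas phase. The enthalpy of activation is the heat content of the transition state minus that of the separated molecules. For this step you find a 21.2 kcal/mol barrier in enthalpy above the separated molecules at ωB97M-V/def2-TZVP//B3LYP-D3(BJ)/def2-SVP in the gas phase. The next kind brings a 34.9 kcal/mol barrier in free energy (harmonic, 1 atm) above the separated molecules at ωB97M-V/def2-TZVP//B3LYP-D3(BJ)/def2-SVP in the gas phase. A different treatment of the low modes brings a 36.0 kcal/mol barrier in free energy (low modes after Grimme, 1 atm) above the separated molecules at ωB97M-V/def2-TZVP//B3LYP-D3(BJ)/def2-SVP in the gas phase. Switch the standard state and you meet a 34.1 kcal/mol barrier in free energy (low modes after Grimme, 1 M) above the separated molecules at ωB97M-V/def2-TZVP//B3LYP-D3(BJ)/def2-SVP in the gas phase.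

What happens if you keep the structures and change the method? One set of structures, the saddle point and the minima on both sides as optimised at B3LYP-D3(BJ)/def2-SVP, gives a barrier in electronic energy above the separated molecules in the gas phase of 15.7 kcal/mol at B3LYP-D3(BJ)/def2-SVP, 22.2 kcal/mol at B3LYP/6-31G(d), 14.4 kcal/mol at B3LYP-D3(BJ)/6-31G(d), 15.9 kcal/mol at PBE0-D3(BJ)/def2-TZVP and 19.6 kcal/mol at ωB97M-V/def2-TZVP.

Last comes the medium. At B3LYP-D3(BJ)/def2-SVP, in electronic energy, a conductor-like polarizable continuum model of acetonitrile in place of the gas phase raises the barrier, counted from the separated molecules, by 1.3 kcal/mol. The other solvent comes next: at B3LYP-D3(BJ)/def2-SVP, in electronic energy, a conductor-like polarizable continuum model of toluene in place of the gas phase moves the barrier, counted from the separated molecules, by 0.7 kcal/mol: the two values count as about the same.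

Where does the step lead? The path ends with a reaction energy that comes to -8.0 kcal/mol in electronic energy between the minima at the two ends of the path at ωB97M-V/def2-TZVP//B3LYP-D3(BJ)/def2-SVP in the gas phase. The calculation further holds a reaction energy that comes to -14.3 kcal/mol in electronic energy between the separate, relaxed molecules of the two sides at ωB97M-V/def2-TZVP//B3LYP-D3(BJ)/def2-SVP in the gas phase. The blind forecast of -15.0 kcal/mol for the reaction energy in electronic energy between the separate, relaxed molecules of the two sides at ωB97M-V/def2-TZVP//B3LYP-D3(BJ)/def2-SVP in the gas phase proved 0.7 kcal/mol too low, which counts as a hit.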